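`CC[C@]1(C(=O)OC)C[C@H:5]2[CH:8]=[CH:3][C@@H:7]1[C:1](=O)[O:6]2>>O=[C:1]=[O:6].CC[C@]1(C(=O)OC)C[CH:5]=[CH:8][CH:3]=[CH:7]1`

`COC(=O)[C@@]1(NC(C)=O)C[C@H:5]2[CH:8]=[CH:3][C@@H:7]1[C:1](=O)[O:6]2>>O=[C:1]=[O:6].COC(=O)[C@@]1(NC(C)=O)C[CH:5]=[CH:8][CH:3]=[CH:7]1`

The two reactions drawn here belong to one class: read from left to right, each is a retro-Diels-Alder loss of carbon dioxide from the bicyclic adduct of a 2-pyrone and an alkene.

One group separates the two structures: the ring carbon that holds the methyl ester bears an ethyl group in the ethyl member and an acetamido group, attached through its nitrogen, in the acetamido member. The rest of the two starting molecules is drawn alike. Each is a six-membered carbon ring spanned by a lactone bridge. The ring runs from the carbon with the two substituents through a methylene to C5, C8, C3 and C7, and C7 closes back onto the substituted carbon. C8 and C3 share a double bond. C5 and C7 are the bridgeheads, and the bridge links C7 to the carbonyl carbon C1, then to the ring oxygen O6, then to C5.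

In both members, two bonds break, C7-C1 and C5-O6, and the drawing shows no new bond between separate atoms. O6-C1 rises to a double bond as C1 and O6 leave as carbon dioxide. In the ring, C7-C3 and C8-C5 each rise to a double bond, and C3-C8 drops to a single bond. The changed group sits on a carbon that neither gains nor loses a bond. That carbon is bonded directly to C7 and lies one methylene away from C5. The products of each member are carbon dioxide and a cyclohexadiene whose ring keeps the methylene and the carbon with the methyl ester and the changed group.

Either member's barrier starts from the reactant at its lowest located minimum; at 1.0 kcal/mol or less a gap counts as too close to call; the level and the medium stay the same throughout: B3LYP-D3(BJ)/def2-SVP, in the gas phase; no structure is optimised anew for the other kind of energy: geometries and harmonic frequencies are those of B3LYP-D3(BJ)/def2-SVP; 298.15 K and 1 atm, ideal gas, are the conditions of the free energies.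

In electronic energy one finds a barrier of 31.2 kcal/mol for the ethyl member and of 28.5 kcal/mol for the acetamido member: the acetamido member has the lower barrier, by 2.7 kcal/mol.

In free energy the calculation gives 28.1 kcal/mol for the ethyl member and 25.9 kcal/mol for the acetamido member: the two lie 2.2 kcal/mol apart, and the acetamido member has the lower barrier.

Between electronic energy and free energy the two barriers move by -3.1 kcal/mol (the ethyl member) and -2.6 kcal/mol (the acetamido member); the gap, the acetamido member's barrier less the ethyl member's, goes from -2.7 kcal/mol to -2.2 kcal/mol: a move of 0.5 kcal/mol.

Over 115 counted pairs, made of 117 reactions of this class, a gap moves by 0.2 kcal/mol in the median where a barrier moves by 3.1 kcal/mol (sizes alone), and by 0.3 kcal/mol or less in eight pairs of ten; the order that is called in electronic energy, in 26 pairs, stands in free energy in 21, is turned round in none and is too close to call in 5; this pair is among those counted.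

If a further pair of this class is in question, carry the gap over from electronic energy to free energy unchanged and allow 0.3 kcal/mol, which covers eight cases of ten; the barriers themselves move at least twice as far: 3.1 kcal/mol in the median against 0.2 kcal/mol; the 0.3 kcal/mol comes from the spread of the gaps' moves and says nothing of the error of the harmonic treatment.

The gap of this pair moves by 0.5 kcal/mol, which lies beyond the 0.3 kcal/mol that covers eight cases of ten; the order of the two holds, with the acetamido member the lower in electronic energy as in free energy.

How often such an estimate holds was counted on some computed cases of the class; for further cases it may hold less often.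

Outside that comparison, on the same geometries, the more reliable ωB97M-V/def2-TZVP gives electronic barriers of 38.1 kcal/mol for the ethyl member and 35.6 kcal/mol for the acetamido member.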